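`[Pd:4]([Br:1])([C@@H:6](C(OC)=O)[CH2:3]c1cnc(cc1)NC(=S)N/N=C/c1ccc([N+]([O-])=O)o1)<-[C:5]1N(c2c(cccc2C(C)C)C(C)C)C=CN1c1c(cccc1C(C)C)C(C)C`

Start with what stays put: on both sides of this step Pd4 holds C5 and Br1, C6 keeps its methyl ester, and C3 keeps its pyridine ring with the nitrofuran chain beyond it. Your question was how much it costs to pass H3 to the metal, and here is the step: `[Pd:4]([Br:1])([C@@H:6](C(OC)=O)[CH2:3]c1cnc(cc1)NC(=S)N/N=C/c1ccc([N+]([O-])=O)o1)<-[C:5]1N(c2c(cccc2C(C)C)C(C)C)C=CN1c1c(cccc1C(C)C)C(C)C>>[PdH:4]<-1(<-[CH:3](c2ccc(nc2)NC(N/N=C/c2oc([N+]([O-])=O)cc2)=S)=[CH:6]1C(OC)=O)([Br:1])<-[C:5]1N(c2c(cccc2C(C)C)C(C)C)C=CN1c1c(cccc1C(C)C)C(C)C`. The step is the loss of a beta hydrogen from a palladium alkyl to the metal. The ligands on Pd4 at the start include a bis(diisopropylphenyl) imidazolylidene carbene and bromide. The neural network potential OrbMol v2 gave both geometries and energies. Pd4 also carries C6, whose neighbour C3 bears H3. At the start H3 and C3 are held by Pd4 in an agostic contact that is not drawn. This is a single step of the cycle, from a complex taken as formed. As drawn, Pd4-H3 forms, and C3-H3 breaks; C3 joins Pd4 as part of the bound alkene.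

With the drawing, the kind of step and a note on the starting form before it, and no number, the forecaster judged that the start already stood well along the path, with H3 and C3 both touching Pd4 and the carbon-hydrogen bond pre-stretched. It reasoned that no ligand had to leave and no site had to open, which pointed to a small barrier. It read C6 as a strong donor facing the strongly donating carbene at C5, a pairing that weakened Pd4-C6 and invited the change to a side-on alkene, with hydride H3 then comfortable opposite the weakly donating bromide. It thought the ester on C6 and the ring on C3 gave an electron-poor, conjugated alkene ready to accept back-donation from the metal, while the bulky diisopropylphenyl arms mattered only modestly as the geometry changed little. It judged that trading a good agostic structure for a metal hydride with a bound alkene cost a little energy, which made the step slightly uphill. With the end lying near the saddle point, it pictured a late saddle, with Pd4-H3 almost at hydride length and C3-H3 clearly broken but still interacting.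

Now the calculation, beginning with the hydrogen in transit. C3-H3 is 1.22 Å in the starting form and 1.68 Å at the top of the barrier. The forecast of 1.45 Å for C3-H3 in the transition state ended up 0.23 Å too short. At the top of the barrier Pd4-H3 is 1.55 Å, in the final form 1.53 Å. On Pd4-H3 in the transition state the forecaster said 1.60 Å, which is 0.05 Å too long. The other bonds around the metal move along with it. Pd4-C3 is 2.28 Å in the starting form and 2.23 Å at the top of the barrier. Pd4-C6 passes from 2.05 Å through 2.14 Å at the top of the barrier to 2.22 Å. C6-C3 reads 1.41 Å at the top of the barrier, against 1.48 Å in the starting form and 1.37 Å in the final form. Pd4-Br1 is 2.43 Å in the starting form, 2.49 Å at the top of the barrier and 2.53 Å in the final form. Pd4-C5 goes from 2.07 Å through 2.04 Å at the top of the barrier to 2.00 Å. At the start C6 stands across Pd4 from C5, at the end the former H3 from Br1; forms with the ligands rearranged were left out. The bound alkene ends with its two groups on one side of the double bond.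

That leaves the cost you asked about. OrbMol v2 aims to copy ωB97M-V/def2-TZVPD; a small network taught at that level on similar steps corrected the electronic energies. The electronic energies contain no zero-point energy, and a hydrogen moves in this step. Counting starts at the starting form, in gas-phase electronic energy. The path crosses a saddle point 3.1 kcal/mol above the start. One initial conformer lies behind the barrier. The guess for the barrier, 4.5 kcal/mol, lay 1.4 kcal/mol too high. The step ends 1.8 kcal/mol below its start. The guess for the end minus the start, 2.0 kcal/mol, proved 3.8 kcal/mol too high.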